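Two groups sit on the furan ring of the reactant: a trimethylsilyl group on one carbon beside the ring oxygen, and a five-membered dioxazolone ring on the other carbon beside that oxygen. The reaction as drawn is `C[Si](C)(C)c1cc[c:9](-[c:3]2[n:5][o:7][c:8](=O)[o:2]2)o1>>C[Si](C)(C)c1cc[c:9]([N:5]=[C:3]=[O:2])o1.O=[C:8]=[O:7]`. As drawn, from left to right, this step is a loss of carbon dioxide from a dioxazolone to an isocyanate (the Lossen type). C9 is the furan carbon that bears the dioxazolone, and its neighbours are the ring oxygen, a furan carbon carrying hydrogen, and C3. C3 is the dioxazolone carbon joined to C9; within its ring it has a double bond to N5 and a single bond to O2. The ring continues from N5 to O7, from O7 to C8, and from C8 to O2. C8 also carries an unlabelled carbonyl oxygen outside the ring, and no atom of the dioxazolone bears hydrogen.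

The product side holds two molecules. One is a furan with an isocyanate group on C9, in which N5 is the atom attached to the ring, C3 stands between N5 and O2, and each of these two carbon links is a double bond. The other is carbon dioxide, made up of C8, O7 and the carbonyl oxygen. C9-N5 forms. In the same step C9-C3 breaks, N5-O7 breaks and C8-O2 breaks. C3-O2 rises to a double bond, and O7-C8 rises to a double bond.

Only the level of the energy changes: the geometries are those of B3LYP-D3(BJ)/def2-SVP; reaction energies are differences between the separate, relaxed molecules of the two sides; the comparison is of electronic energies in the gas phase. This step's reaction energy reads -41.5 kcal/mol at M06-2X/def2-TZVP and -40.1 kcal/mol at ωB97M-V/def2-TZVP; that is a shift of +1.4 kcal/mol. Among the 256 steps counted for this class, the median shift is +1.6 kcal/mol and eight of ten fall between +1.4 kcal/mol and +1.9 kcal/mol; among those counted, this step lies at the lower end of that span. As to a further step of the class, add 1.6 kcal/mol to the value at M06-2X/def2-TZVP, and the result estimates its reaction energy at ωB97M-V/def2-TZVP, usually to within 0.3 kcal/mol (how far the span above reaches from its median); it is the shift's spread that the margin measures: how near either level comes to the true value is another matter. Worked on this step, -41.5 kcal/mol plus 1.6 kcal/mol makes -39.9 kcal/mol, against -40.1 kcal/mol at ωB97M-V/def2-TZVP; the difference, 0.2 kcal/mol, is inside the margin.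

How often such an estimate holds was counted on some computed cases of the class; for further cases it may hold less often.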